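Which bonds have to be made and broken in `C[CH:2]=[C:5]=O.Fc1cc(F)cc([CH:8]=[O:4])c1>>C[C@H:2]1[C:5](=O)[O:4][C@H:8]1c1cc(F)cc(F)c1`? The step drawn here, read from left to right, is a [2+2] cycloaddition of a ketene with a carbonyl compound to a beta-lactone. You start from two molecules. The ketene `C[CH:2]=[C:5]=O` has a methyl group and one hydrogen on C2, and C2 is double-bonded to C5, which also carries a doubly bonded oxygen. The aldehyde `[O:4]=[CH:8]c1cc(F)cc(F)c1` has C8 double-bonded to O4, with one hydrogen and a benzene ring on C8; that ring bears two fluorine atoms, each meta to the point where C8 is attached. You end with one molecule, the beta-lactone `C[C@H:2]1[C:5](=O)[O:4][C@H:8]1c1cc(F)cc(F)c1`. What is new on this side? C2-C8 forms, joining the ketene's methyl-bearing carbon to the aldehyde carbon, and C5-O4 forms, joining the ketene's other carbon to the aldehyde oxygen. What is gone? Every atom keeps its partner, and one bond of each double bond is lost: C2-C5 drops to a single bond, and C8-O4 drops to a single bond. How large is the ring? It has four members: C2, C5, O4 and C8. What do you see at its carbons? C2 and C8 are now stereocentres as drawn, and C5 is a carbonyl carbon. A reaction energy is the difference between the separate, relaxed molecules of the two sides; both levels are run on one set of geometries, from B3LYP-D3(BJ)/def2-SVP; the energies are electronic, in the gas phase. This step's reaction energy reads -30.7 kcal/mol at B3LYP-D3(BJ)/def2-SVP and -25.0 kcal/mol at B3LYP-D3(BJ)/def2-TZVP, a shift of +5.7 kcal/mol. Within the class, over 383 counted steps, the same change of level shifts the reaction energy by +6.3 kcal/mol in the median, by +5.4 kcal/mol to +7.4 kcal/mol in eight of ten; among those counted, this step lies inside that span. For a further step in this class, add 6.3 kcal/mol to the value at B3LYP-D3(BJ)/def2-SVP, and the result estimates its reaction energy at B3LYP-D3(BJ)/def2-TZVP, allowing 1.1 kcal/mol, as far as that span reaches from the median; that margin is on the change of level alone. This step by the rule: -30.7 kcal/mol plus 6.3 kcal/mol comes to -24.4 kcal/mol, against -25.0 kcal/mol at B3LYP-D3(BJ)/def2-TZVP; 0.6 kcal/mol apart, inside the margin. This step's reaction energy is better taken from ωB97M-V/def2-TZVP, which on the same geometries gives -32.5 kcal/mol.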